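The ring of reacting atoms at the saddle point holds five atoms, and each of them carries a label in the reaction as drawn: `Br[C:1]#[N+:9][O-:8].COC(=O)[C:4]#[C:3]C(C)(C)C>>COC(=O)[c:4]1[c:1](Br)[n:9][o:8][c:3]1C(C)(C)C`.

As drawn, from left to right, this step is a 1,3-dipolar cycloaddition of a nitrile oxide to an alkyne.

C1, N9 and O8 come from the nitrile oxide `[O-:8][N+:9]#[C:1]Br`, and C3 and C4 come from the alkyne `COC(=O)[C:4]#[C:3]C(C)(C)C`. In the nitrile oxide, the chain runs from the bromine to C1, on to N9 and on to O8. C1-N9 is drawn as a triple bond, N9 carries the formal plus charge, and O8 carries the formal minus charge. C1 bears the bromine as its one substituent. In the alkyne, C4-C3 is drawn as a triple bond. C4 bears a methyl ester: the carbonyl carbon of that group is joined directly to C4. C3 bears a tert-butyl group: its quaternary carbon is joined directly to C3 and carries three methyl groups. No hydrogen sits on any of the reacting atoms.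

Two bonds form. C1-C4 joins the bromine-bearing carbon of the nitrile oxide to the ester-bearing carbon of the alkyne. O8-C3 joins the oxygen of the nitrile oxide to the alkyne carbon that bears the tert-butyl group. No bond breaks as drawn, and the bromine, the ester and the tert-butyl group all stay on their carbons.

The product is the isoxazole `COC(=O)[c:4]1[c:1](Br)[n:9][o:8][c:3]1C(C)(C)C`. Walking around its ring, one passes C4, C1, N9, O8 and C3, then returns to C4. C1 keeps the bromine and is bonded to C4 and N9. C4 keeps the ester and sits between C1 and C3, with the bromine-bearing carbon on one side and the tert-butyl-bearing carbon on the other. C3 keeps the tert-butyl group and sits between C4 and O8. N9 carries no substituent and is bonded to C1 and O8. C1-N9 and C4-C3, each drawn triple in its reactant, are ring bonds in the product, and the formal charges of the nitrile oxide are gone from the drawing.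

Counted from the complex of the two partners, the energies are electronic, at B3LYP-D3(BJ)/def2-SVP in the gas phase; how far a bond has come is measured by the share made of its change in Wiberg bond order from end to end of the path.

This step's barrier is 13.1 kcal/mol and its reaction energy -83.3 kcal/mol.

The saddle point has C1-C4 at 2.30 Å (bond order 0.22) and O8-C3 at 2.38 Å (bond order 0.17).

The 158 steps of its class, computed alike, have a median of 18% for how far the two forming bonds have come at the saddle point, and eight of ten lie between 16% and 20%; here it is 16% on the mean: this step lies at the lower edge of that span, within a point of its end.

Up to a reaction energy of -76.0 kcal/mol, their median, these steps make up the more downhill half, with saddle points at a median of 17%; the other half at 19%: in this class the bonds have come less far at the saddle points of the more downhill steps; this step is of the more downhill half.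

Its class beside two others computed alike, in the order of their median reaction energies; each gives that median and the median of how far the bonds have come at the saddle points: this step's class, 158 steps: -76.0 kcal/mol, 18%; a 1,3-dipolar cycloaddition of a nitrile oxide to an alkene, 1,493 steps: -34.6 kcal/mol, 26%; a 1,3-borotropic shift of an allylboron compound, 155 steps: +4.5 kcal/mol, 54%.

In this step's class the bonds have come within 2 points of the class's median in eight of ten or more of the steps: so much to allow for on a next step of the class; less far the more downhill that next step is. At the more reliable ωB97M-V/def2-TZVP the median reaction energy for the 1,3-dipolar cycloaddition of a nitrile oxide to an alkene would be about -45 kcal/mol in place of -34.6 kcal/mol.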